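Notes to self on adding dihydrogen across a cyclic diimine. The forecaster could see the drawn structures, the list of bonds that change, the level and the medium. It could see no energy, no length and no bond order from the calculation.

The reaction as drawn is `[H]/[N:6]=[C:7]1/C(=O)C(=O)/[C:1]1=[N:4]\[H].[H][H]>>O=c1c(=O)[c:1]([NH2:4])[c:7]1[NH2:6]`. On names: partner A is `[H][H]`, which bears Ha and Hb, and partner B is `[H]/[N:4]=[C:1]1\C(=O)C(=O)\[C:7]1=[N:6]\[H]`, which bears C1, N4, N6 and C7. C1 and C7 are neighbours in a four-membered ring, and each carries an imine nitrogen outside the ring. Ha-Hb breaks, N4-Ha forms and N6-Hb forms. C1-N4 drops to a single bond, C7-N6 drops to a single bond, and C7-C1 rises to a double bond. The reacting atoms close a ring of six.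

Now the forecast, kept brief. The forecaster reasoned that the six-membered cyclic shift would be a comfortable geometry for handing over both hydrogens. It expected the step to release a good deal of energy, since it thought the diamino product would be strongly delocalized. The forecaster argued that splitting dihydrogen in this fashion should still be costly, because it held that the molecule would offer no low-lying orbitals until stretched. It also thought, probably mistakenly, that the carbonyl groups would make the nitrogens weaker takers of hydrogen (they make the nitrogens less basic, but the diimine easier to reduce). From this it guessed its value for the barrier. For the geometry, the forecaster pictured a clearly stretched bond between the hydrogens and forming bonds to nitrogen that would still be long. The forecaster assumed that the two new bonds would form symmetrically, and it judged that breaking and making would be comparably advanced. It expected the energy release to pull the geometry only a little, so its guess for the position was central.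

Then what the calculation gives, geometry to begin with. As for the course, the path runs in one stage. The saddle point shows N6-Hb at 1.70 Å and N4-Ha at 1.52 Å and Ha-Hb at 0.91 Å at the transition state. For reference, dihydrogen starts with an Ha-Hb distance of 0.76 Å at the reactant end of the path, and the new bond ends with an N6-Hb distance of 1.01 Å at the product end of the path. On the two contacts to nitrogen, N6-Hb at the transition state, 1.70 Å, is longer than N4-Ha, 1.52 Å. A convention before the next numbers: by bond order is meant the Wiberg bond order in the IAO basis, by charge the IAO charge, at B3LYP-D3(BJ)/def2-SVP. By that count, on average the three forming and breaking bonds stand at 34% of their change in bond order at the transition state. The charge flow is also worth writing down: partner A has given up 0.07 e of charge at the transition state.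

Now energies, with the convention stated once: what follows is electronic energy at ωB97M-V/def2-TZVP on geometries from B3LYP-D3(BJ)/def2-SVP in the gas phase wherever nothing else is named, with each barrier counted from the complex of the two partners. The calculation gives a barrier of 32.9 kcal/mol in electronic energy above the complex of the two partners at ωB97M-V/def2-TZVP//B3LYP-D3(BJ)/def2-SVP in the gas phase. Across the end points it gives a reaction energy of -66.3 kcal/mol in electronic energy between the minima at the two ends of the path at ωB97M-V/def2-TZVP//B3LYP-D3(BJ)/def2-SVP in the gas phase. How the functionals spread is worth keeping too: on this one geometry the barrier in electronic energy above the complex of the two partners in the gas phase comes to 24.1 kcal/mol at B3LYP-D3(BJ)/def2-SVP, 31.7 kcal/mol at M06-2X/def2-TZVP and 32.9 kcal/mol at ωB97M-V/def2-TZVP. On where the cost sits, the electronic distortion energy of partner A at B3LYP-D3(BJ)/def2-SVP in the gas phase, 6.8 kcal/mol, is smaller than that of partner B, 21.1 kcal/mol.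

Verdicts, item by item. On the height: the blind forecast of 42.0 kcal/mol for the barrier in electronic energy above the complex of the two partners at ωB97M-V/def2-TZVP//B3LYP-D3(BJ)/def2-SVP in the gas phase came out 9.1 kcal/mol too high. On the bond being made to N6: the blind forecast of 1.35 Å for N6-Hb at the transition state came out 0.35 Å too short. On the bond being split: the forecast of 1.05 Å for Ha-Hb came out 0.14 Å too long, which counts as a hit. On the place of the saddle point along the path: the blind forecast that the transition state would be central does not hold: the saddle point is early.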